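Start with what sits at the reacting atoms in `CCO[C@H:8]1[CH:6]=[CH:9][CH:5]=[CH:3]1>>CCO[C:8]1=[CH:6][CH:9]=[CH:5][CH2:3]1`: C8 carries an ethoxy group through its oxygen and also H8, while its ring neighbour C3 carries a single hydrogen of its own. The step drawn here, read from left to right, is a [1,5]-sigmatropic hydrogen shift.

What is the reactant? It is a ring of five carbons, a cyclopentadiene with an ethoxy group on its one saturated carbon. Walk round the ring and you meet C8, C6, C9, C5 and C3, and C3 is joined back to C8. As drawn, the two double bonds of the ring are C6-C9 and C5-C3, and C6, C9 and C5 each carry one hydrogen on both sides of the arrow. Where does the ethoxy group touch the ring? Its oxygen is bonded to C8 alone among the ring atoms, and no bond inside the group changes.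

Which bonds must change? H8-C8 breaks and H8-C3 forms, so H8 passes from C8 to the neighbouring C3. That is one bond broken and one formed, and the remaining changes lie in the ring. C8-C6 rises to a double bond, and C9-C5 rises to a double bond. C6-C9 drops to a single bond, and C5-C3 drops to a single bond.

What is new in the product? The ethoxy group now stands on a carbon of a ring double bond, and C3 is a methylene carbon bearing the former H8 and its own hydrogen.

Both barriers are electronic energies in the gas phase, counted from the reactant at its lowest located minimum, on geometries from B3LYP-D3(BJ)/def2-SVP. Between B3LYP/def2-SVP and B3LYP-D3(BJ)/def2-SVP this step's barrier moves by -0.4 kcal/mol: from 22.2 kcal/mol to 21.8 kcal/mol. Over 502 steps of the class, computed alike, that change has a median of -1.2 kcal/mol; its middle eight tenths run from -2.9 kcal/mol to +0.6 kcal/mol: this step lies inside that span. Add the class's median to a barrier at B3LYP/def2-SVP: in eight of ten or more of these steps the sum lay within 1.8 kcal/mol of the barrier at B3LYP-D3(BJ)/def2-SVP; on a next step of the class allow for as much. For this step the sum is 21.0 kcal/mol and the barrier at B3LYP-D3(BJ)/def2-SVP 21.8 kcal/mol: 0.8 kcal/mol apart, within the allowance.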